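How far have the two new bonds come at the saddle point of the step `COC(=O)[CH:7]=[N+:2]=[N-:4].CC(=O)N(C)C[C:5]#[CH:9]>>COC(=O)[C@@H:7]1[N:2]=[N:4][CH:9]=[C:5]1CN(C)C(C)=O`, and how high is the barrier to it?

The step drawn here, read from left to right, is a 1,3-dipolar cycloaddition of a diazo compound to an alkyne.

Partner A is `COC(=O)[CH:7]=[N+:2]=[N-:4]`, which bears N2, N4 and C7, and partner B is `[CH:9]#[C:5]CN(C)C(C)=O`, which bears C5 and C9. C7 bears the ester group and one hydrogen, and it is double-bonded to N2, which is joined to the end nitrogen N4. C5 is the inner carbon of the triple bond and bears a methylene group leading to the amide nitrogen; C9 is the outer carbon and bears a hydrogen. Two bonds form, C7-C5 and N4-C9, and these close a ring of five atoms: C7, N2, N4, C9 and C5. As drawn, C7-N2 drops to a single bond and C5-C9 drops to a double bond.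

What do the forming bonds measure at the saddle point? The optimised structure has lengths of 2.19 Å for C7-C5 and 2.24 Å for N4-C9 at the transition state. The ring product has a C7-C5 distance of 1.49 Å at the product end of the path and an N4-C9 distance of 1.43 Å.

How far has each bond come? Here, by bond order is meant the Wiberg bond order in the IAO basis, by charge the IAO charge, at B3LYP-D3(BJ)/def2-SVP. The bond order of C7-C5 at the transition state, 0.32, and that of N4-C9, 0.30, are about the same. C7-C5 stands at 32% of its change in bond order at the transition state, and N4-C9 stands at 27% of its change in bond order. And the bonds of the two partners? The saddle point has a C7-N2 bond order of 1.25, a C5-C9 bond order of 2.52 and an N2-N4 bond order of 2.30.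

Where on the path does this point lie? The transition state is early, and along the path the bonds change in one stage.

Which partner gives electrons? The gap from the HOMO of partner B to the LUMO of partner A at B3LYP-D3(BJ)/def2-SVP, 4.8 eV, is smaller than the gap from the HOMO of partner A to the LUMO of partner B at B3LYP-D3(BJ)/def2-SVP, 7.3 eV. As for the charge itself, partner A has given up 0.06 e of charge at the transition state, and partner B has taken up 0.06 e of charge at the transition state.

How high is the barrier? Note that what follows is electronic energy at ωB97M-V/def2-TZVP on geometries from B3LYP-D3(BJ)/def2-SVP in the gas phase, with each barrier counted from the separated molecules, wherever nothing else is named. The calculation finds a 17.6 kcal/mol barrier at ωB97M-V/def2-TZVP//B3LYP-D3(BJ)/def2-SVP in the gas phase, in electronic energy, above the separated molecules.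

What does it cost to bend each partner into shape? The electronic distortion energy of partner A at B3LYP-D3(BJ)/def2-SVP in the gas phase, 21.6 kcal/mol, is larger than that of partner B, 12.2 kcal/mol. Against this cost stands an electronic interaction energy of -21.3 kcal/mol between the two distorted partners at the transition state at B3LYP-D3(BJ)/def2-SVP in the gas phase.

Where does the step end? The ring product lies at a -51.4 kcal/mol reaction energy at ωB97M-V/def2-TZVP//B3LYP-D3(BJ)/def2-SVP in the gas phase, in electronic energy, between the separate, relaxed molecules of the two sides.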